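At the reactant end of the path, the two molecules share no bond. The reaction as drawn is `c1ccc([C:2]#[N+:4][CH2-:1])cc1.C[C:6]#[C:7]c1ncco1>>C[C:6]1=[C:7](c2ncco2)[C:2](c2ccccc2)=[N:4][CH2:1]1`. One molecule, `c1ccc([C:2]#[N+:4][CH2-:1])cc1`, has its reacting part in a chain of three atoms: C2, N4 and C1. C2 carries a phenyl ring and is the carbon of a carbon-nitrogen triple bond; N4, the nitrogen of that bond, holds the formal positive charge; C1 is a methylene carbon bound to N4 and holds the formal negative charge. The other molecule, `C[C:6]#[C:7]c1ncco1`, has its reacting part in the triple bond C7-C6. C6 carries a methyl group. C7 carries an oxazole ring, attached through the ring carbon that stands between the ring oxygen and the ring nitrogen. As drawn, from left to right, this step is a 1,3-dipolar cycloaddition of a nitrile ylide to an alkyne.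

Comparing the two sides of the drawing gives the bonds that must form, C2-C7 and C1-C6, so two bonds form and a ring closes. The product, `C[C:6]1=[C:7](c2ncco2)[C:2](c2ccccc2)=[N:4][CH2:1]1`, contains a five-membered ring with one nitrogen atom. The phenyl ring stays on C2, the oxazole ring on C7 and the methyl group on C6. In the drawing, C7-C6 is a triple bond on the left and a double bond on the right, and the carbon-nitrogen bond at C2 is likewise triple on the left and double on the right. C1 ends up as a ring methylene carbon, bound to N4 and C6.

What the drawing leaves open is the course of the energy and the position of the transition state along the path. Unless something else is named, an energy here is an electronic energy at B3LYP-D3(BJ)/def2-SVP in the gas phase, and a barrier is counted from the complex of the two partners. By bond order is meant the Wiberg bond order in the IAO basis. The pairs of atoms to look at are C2 with C7 and C1 with C6. In the calculation, at 26% of the stretch of the path in which the bonds change the electronic energy at B3LYP-D3(BJ)/def2-SVP in the gas phase is 11.4 kcal/mol above the complex of the two partners, with C2-C7 at 2.51 Å (bond order 0.15), C1-C6 at 2.45 Å (0.21). Where does the transition state lie? The transition state comes at 27% of the stretch of the path in which the bonds change. How high is the barrier? The calculation puts the step at an 11.4 kcal/mol barrier in electronic energy above the complex of the two partners at B3LYP-D3(BJ)/def2-SVP in the gas phase. Beside it stands a 12.5 kcal/mol barrier in electronic energy above the complex of the two partners at ωB97M-V/def2-TZVP//B3LYP-D3(BJ)/def2-SVP in the gas phase. How far have the two forming bonds moved in bond order at the transition state? The two forming bonds have made 18% of their change in bond order at the transition state, on average: by that measure (under 40% early, over 60% late) it is early; where it lies on the way, in per cent of the stretch, is another measure. The path runs in one stage. Then the pairs C2 with C7 and C1 with C6 come back into view. In the computed path, at 100% of the stretch of the path in which the bonds change the electronic energy at B3LYP-D3(BJ)/def2-SVP in the gas phase is 60.3 kcal/mol below the complex of the two partners, with C2-C7 at 1.64 Å (bond order 0.97), C1-C6 at 1.52 Å (1.00). By the calculation, the point at 100% of that stretch is not the path's end: its energy stands 24.1 kcal/mol above the minimum at the product end of the path. The step carries a reaction energy of -84.4 kcal/mol in electronic energy between the minima at the two ends of the path at B3LYP-D3(BJ)/def2-SVP in the gas phase.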